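Both paths share everything I can draw. They leave the same reactant, `CCO[C:1](=[CH2:9])[CH2:6][O:8][C:3](OC)=[CH2:5]`, and reach the same product, `CCO[C:1]([CH2:9][CH2:5][C:3](OC)=[O:8])=[CH2:6]`. I read the reactant along its labels. C9 is double-bonded to C1. C1 carries the ethoxy group and is joined to C6. C6 is joined to O8, O8 to C3, and C3 carries the methoxy group and is double-bonded to C5. That makes a chain of six atoms with a methylene end at each terminus, C9 and C5.

Now I write out the whole change: `CCO[C:1](=[CH2:9])[CH2:6][O:8][C:3](OC)=[CH2:5]>>CCO[C:1]([CH2:9][CH2:5][C:3](OC)=[O:8])=[CH2:6]`. I go through it bond by bond. C5-C9 forms, joining the two methylene ends. O8-C6 breaks. C3-O8 rises to a double bond, and C3 becomes the carbon of the ester group. C6-C1 rises to a double bond. C5-C3 drops to a single bond. C1-C9 drops to a single bond. The ethoxy group stays on C1 and the methoxy group stays on C3. So one bond is made and one is lost, and this list serves both paths.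

The fork therefore lies in the name of the path alone. On each path the reacting atoms form a ring of six atoms at the transition state. One path goes through a chair, the other through a boat. I put my questions down now. How long are the two changing bonds at each transition state? How far has the breaking bond come? How high is each barrier? What sets the two transition states apart?

I need a measure for bond change. The bond orders are of Wiberg's kind, in the IAO basis, at B3LYP-D3(BJ)/def2-SVP.

I take the chair path now. The optimised structure shows 2.54 Å for C5-C9 and 1.85 Å for O8-C6 at the chair transition state. O8-C6 has covered 46% of the way to its product bond order.

I move to the boat path. Here the calculation has 2.54 Å for C5-C9 and 1.92 Å for O8-C6 at the boat transition state. O8-C6 has covered 53% of the way to its product bond order.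

Next come the heights. Barriers are counted from the reactant at its lowest located minimum; unless something else is named they are given in electronic energy, in the gas phase, at ωB97M-V/def2-TZVP//B3LYP-D3(BJ)/def2-SVP. Both paths start from one reactant, so I set their barriers side by side. In the calculation, the barrier in electronic energy above the reactant at its lowest located minimum at ωB97M-V/def2-TZVP//B3LYP-D3(BJ)/def2-SVP in the gas phase on the boat path, 30.8 kcal/mol, and that on the chair path, 30.8 kcal/mol, are about the same. What gap separates them? The barrier in electronic energy above the reactant at its lowest located minimum at ωB97M-V/def2-TZVP//B3LYP-D3(BJ)/def2-SVP in the gas phase of the chair path and that of the boat path lie 0.0 kcal/mol apart, which counts as about the same. For the verdict, the chair path and the boat path lie too close to name a winner. I look at the two sides of the reaction as well. Computed, the reaction energy in electronic energy between the separate, relaxed molecules of the two sides at ωB97M-V/def2-TZVP//B3LYP-D3(BJ)/def2-SVP in the gas phase on the boat path, -37.9 kcal/mol, and that on the chair path, -37.9 kcal/mol, are about the same.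

I turn to the transition states themselves and take one question at a time. I deal with the forming bond once: the two paths are about the same in the C5-C9 distance and the share of its change in bond order that C5-C9 has made, all at the transition state. The next bond to ask about is O8-C6. How long is it on each path? O8-C6 at the chair transition state, 1.85 Å, is shorter than that bond at the boat transition state, 1.92 Å. How much of its change has it made? The share of its change in bond order that O8-C6 has made at the boat transition state, 53%, is larger than that at the chair transition state, 46%. Which of the two changing bonds has come further on each path? At the chair transition state, O8-C6 is further along than C5-C9, and O8-C6 is further along than C5-C9 at the boat transition state. Where do the saddle points stand along the way from reactant to product? The transition state is early in both paths.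

One question remains for me. How do the two barriers read with the energies taken from the geometry optimisations themselves? The barrier in electronic energy above the reactant at its lowest located minimum at B3LYP-D3(BJ)/def2-SVP in the gas phase on the boat path, 23.7 kcal/mol, is lower than that on the chair path, 24.9 kcal/mol.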